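`[H]/N=C1/CC[CH2:5][CH2:4][O:2]1`

Three atoms make up the ring in which the bonds change at the saddle point: C4, C5 and the hydrogen H4 that passes between them. The step is `[H]/N=C1/CC[CH2:5][CH2:4][O:2]1>>[H]/N=C(/CC[CH3:5])[O+:2]=[CH-:4]`.

What do the drawn structures ask of these atoms? In the reactant `[H]/N=C1/CC[CH2:5][CH2:4][O:2]1`, C4 is a ring carbon bonded to O2, to C5 and to H4. In the product `[H]/N=C(/CC[CH3:5])[O+:2]=[CH-:4]`, the former H4 sits on C5, which has become the methyl end of an open chain. C4-H4 breaks and C5-H4 forms. C5-C4 breaks, and with it the six-membered ring of the reactant opens.

What is left on C4? It keeps one hydrogen and its link to O2. C4-O2 rises to a double bond, drawn with a positive formal charge on O2 and a negative one on C4. The imine group and the remaining chain carbons are drawn alike on both sides.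

How are the energies of this step counted? The convention comes before any number: barriers are counted from the minimum at the reactant end of the path; unless something else is named they are given in electronic energy, in the gas phase, at B3LYP-D3(BJ)/def2-SVP. The other levels are single points on the structures optimised at that level.

How high is the climb at the geometry's own level? For the passage of H4 from C4 to C5 the calculation gives a barrier of 91.5 kcal/mol in electronic energy above the minimum at the reactant end of the path at B3LYP-D3(BJ)/def2-SVP in the gas phase. Between the closed ring and the open chain it gives a reaction energy of 76.4 kcal/mol in electronic energy between the minima at the two ends of the path at B3LYP-D3(BJ)/def2-SVP in the gas phase.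

What does the same functional give when its dispersion term is left out? The calculation then gives a barrier of 92.0 kcal/mol in electronic energy above the minimum at the reactant end of the path at B3LYP/def2-SVP//B3LYP-D3(BJ)/def2-SVP in the gas phase. For the two ends of the path it gives a reaction energy of 75.6 kcal/mol in electronic energy between the minima at the two ends of the path at B3LYP/def2-SVP//B3LYP-D3(BJ)/def2-SVP in the gas phase. As for the term itself, at B3LYP-D3(BJ)/def2-SVP, in electronic energy, the D3(BJ) dispersion term moves the barrier, counted from the minimum at the reactant end of the path, by 0.4 kcal/mol, which counts as about the same.

What comes of another functional with another basis set? Here the calculation gives a barrier of 94.9 kcal/mol in electronic energy above the minimum at the reactant end of the path at M06-2X/def2-TZVP//B3LYP-D3(BJ)/def2-SVP in the gas phase. For the ends of the path it gives a reaction energy of 77.1 kcal/mol in electronic energy between the minima at the two ends of the path at M06-2X/def2-TZVP//B3LYP-D3(BJ)/def2-SVP in the gas phase. How does this barrier stand against the one at the geometry's own level? According to the calculation, going from B3LYP-D3(BJ)/def2-SVP to M06-2X/def2-TZVP//B3LYP-D3(BJ)/def2-SVP, in electronic energy in the gas phase, raises the barrier, counted from the minimum at the reactant end of the path, by 3.4 kcal/mol.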